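The molecule holds a cyclohexane ring, a piperazine ring and a fluoropyrimidine ring, strung in a line, with the cyclohexane joined to the piperazine through an open chain and the piperazine bonded directly to the pyrimidine: `[CH2:3]1[CH:1]([C@H:6](CCCN2CCN(CC2)c2ncc(F)cn2)N)[CH2:5][CH2:2][CH2:7][CH2:4]1`. C1 of the cyclohexane bears C6, a stereocentre carrying an amino group, a hydrogen and a propyl chain. That chain ends on a piperazine nitrogen. The opposite piperazine nitrogen is bonded to the pyrimidine at the carbon between its ring nitrogens, and fluorine sits across the ring from that carbon. Both energies and geometries come from a neural network potential, OrbMol v2. The moving ring runs C1-C5-C2-C7-C4-C3 and closes back on C1; C3 and C5 flank C1, C7 lies opposite it, and every ring atom except C1 is a methylene group. The amino group, the chain and the rings beyond it all sit on C6, outside the moving part, and no bond forms or breaks. The motion is a cyclohexane ring moving out of its chair. Which position does C6 take on C1 in the chair? Which shape does the ring reach after the top? How much energy does the top demand, and where does the new minimum lie? How does the free energy compare with the electronic energy? In the chair, C6 on C1 is equatorial. From the chair the ring moves to a twist-boat. The total pucker of the ring reads 0.59 Å at the top, against 0.57 Å in the chair and 0.78 Å in the twist-boat. Gas-phase electronic energy is meant, counted from the starting minimum, if nothing else is said. The ascent from the start meets a barrier of 11.3 kcal/mol in electronic energy. The path started from one starting conformer. The second minimum sits 5.9 kcal/mol above the first in electronic energy. The ring then faces a barrier of 5.4 kcal/mol in electronic energy for the way back. The potential imitates ωB97M-V/def2-TZVPD. Thermal corrections give 11.3 kcal/mol as the free energy of activation at 298 K (low modes treated after Grimme). The free energy of the step at 298 K comes to 5.8 kcal/mol. Other ways out of this chair, and the other chair, were not computed.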